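Four bonds are at issue in `[H]/N=[C:3](/N)[CH:2](N=C)[CH2:4][NH2:8]>>C=N[CH:2]=[CH2:4].N=[C:3](N)[NH2:8]`. C3-N8 forms, C3-C2 breaks, N8-C4 breaks, and C2-C4 rises to a double bond. In the reactant `[H]/N=[C:3](/N)[CH:2](N=C)[CH2:4][NH2:8]`, the amidine carbon C3 is attached to C2, which also carries the methylene imine nitrogen; C2 is joined to the methylene carbon C4, and C4 bears the amino nitrogen N8. The step thus hands the amino group from C4 to C3 and releases two fragments, `C=N[CH:2]=[CH2:4]` and `N=[C:3](N)[NH2:8]`. At the saddle point the reacting atoms C3, C2, C4 and N8 form a ring of four atoms.

The saddle point and the minima on both sides of it were optimised at B3LYP-D3(BJ)/def2-SVP in the gas phase; every other level discussed here is a single point on those structures. Two questions remain open from the drawn structures alone. How high is the barrier of this four-atom exchange? And by how much does the answer differ between the levels applied to this one saddle point?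

As to convention, energies are given in electronic energy at B3LYP-D3(BJ)/def2-SVP in the gas phase, unless something else is named, and a barrier is counted from the minimum at the reactant end of the path. For the barrier, keeping the structures of the saddle point and of the minima on both sides as B3LYP-D3(BJ)/def2-SVP gave them, the barrier in electronic energy above the minimum at the reactant end of the path in the gas phase is 61.9 kcal/mol at B3LYP-D3(BJ)/def2-SVP, 66.1 kcal/mol at M06-2X/def2-TZVP and 67.9 kcal/mol at ωB97M-V/def2-TZVP.

The reaction energy is a separate matter. The geometry's own level yields an 8.5 kcal/mol reaction energy in electronic energy between the minima at the two ends of the path at B3LYP-D3(BJ)/def2-SVP in the gas phase. The first single-point level returns a 9.3 kcal/mol reaction energy in electronic energy between the minima at the two ends of the path at M06-2X/def2-TZVP//B3LYP-D3(BJ)/def2-SVP in the gas phase. The second single-point level returns a 9.7 kcal/mol reaction energy in electronic energy between the minima at the two ends of the path at ωB97M-V/def2-TZVP//B3LYP-D3(BJ)/def2-SVP in the gas phase.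

What remains is the size of each shift in the barrier against the geometry's own level, taken in the same order of levels. For the first, set against B3LYP-D3(BJ)/def2-SVP, M06-2X/def2-TZVP//B3LYP-D3(BJ)/def2-SVP raises the barrier, counted from the minimum at the reactant end of the path, by 4.3 kcal/mol, both in electronic energy in the gas phase. For the second, set against B3LYP-D3(BJ)/def2-SVP, ωB97M-V/def2-TZVP//B3LYP-D3(BJ)/def2-SVP raises the barrier, counted from the minimum at the reactant end of the path, by 6.1 kcal/mol, both in electronic energy in the gas phase.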